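`CC(C)/[CH:1]=[S+:8]/[O-:2].C[C:6](C)=[CH:3]C=O>>CC(C)[C@@H:1]1[S:8][O:2][C@H:3](C=O)[C:6]1(C)C`

`CC(C)/[CH:1]=[S+:8]/[O-:2].C[C:6](C)=[CH:3]CC#N>>CC(C)[C@@H:1]1[S:8][O:2][C@H:3](CC#N)[C:6]1(C)C`

The pair shown is made of two reactions of a single class: from left to right as drawn, a 1,3-dipolar cycloaddition of a sulfine (a thiocarbonyl oxide) to an alkene each time.

The formyl member and the cyanomethyl member differ at one position, the group on C3: a formyl group in the formyl member, a cyanomethyl group in the cyanomethyl member. On the left-hand side of each reaction stand two molecules. One is the sulfine, in which C1 carries an isopropyl group and a double bond to S8, and S8 carries O2, with a formal positive charge on S8 and a formal negative charge on O2. The other is an alkene with a double bond between C6, which bears two methyl groups, and C3, which bears a hydrogen and the varied group. On the right-hand side of each reaction stands one molecule, a five-membered ring of C1, S8, O2, C3 and C6 with no formal charges. Two bonds are new in it: C1-C6 forms, and O2-C3 forms. C1-S8 drops to a single bond, and C6-C3 drops to a single bond; no bond between two labelled atoms is gone altogether. The varied group sits directly on C3, an atom whose bonds change: on the alkene carbon at the left, on the ring carbon bonded to O2 at the right. In the cyanomethyl member a methylene carbon joins C3, and the cyano group stands on that methylene carbon.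

Two reaction energies within 1.0 kcal/mol of each other are too close to call; otherwise the more negative one is named as the lower; what is compared throughout is the electronic reaction energy at B3LYP-D3(BJ)/def2-SVP; the same structures, those optimised in the gas phase, are used in both media; either member's reaction energy is a difference between the separate, relaxed molecules of the two sides: right-hand side less left-hand side.

The formyl member has a reaction energy of -35.6 kcal/mol in the gas phase, the cyanomethyl member one of -41.4 kcal/mol; the two differ by 5.8 kcal/mol, with the cyanomethyl member the lower.

For the reaction energy in a conductor-like polarizable continuum model of toluene the calculation returns -33.3 kcal/mol for the formyl member and -40.0 kcal/mol for the cyanomethyl member; the two differ by 6.7 kcal/mol, with the cyanomethyl member the lower.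

Run the cyanomethyl member's reaction forwards and the formyl member's backwards, on paper: the energy of that exchange is the cyanomethyl member's reaction energy less the formyl member's.

On going from the gas phase to the conductor-like model of toluene the reaction energy of the formyl member shifts by +2.3 kcal/mol, the one of the cyanomethyl member by +1.4 kcal/mol; the difference was -5.8 kcal/mol and becomes -6.7 kcal/mol: a change of 0.9 kcal/mol.

For 480 pairs from 376 reactions of the class, a reaction energy shifts by 1.8 kcal/mol in the median, a difference by 0.3 kcal/mol (sizes only); eight in ten differences change by 0.5 kcal/mol at most; a lower member can be named in the gas phase in 374 pairs: in the conductor-like model of toluene the same member is lower in 364, the other in none, and the call is too close in 10; this pair was itself counted.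

On a further pair from this class, estimate the difference in the conductor-like model of toluene by the one in the gas phase; eight times out of ten the two lie within 0.5 kcal/mol; of the 374 ranked pairs the ranking survives in 364; for a single reaction energy the median shift is 1.8 kcal/mol, two times the difference's 0.3 kcal/mol or more; the 0.5 kcal/mol reflects how the differences scatter, not how accurate the continuum model is.

This pair: a change of 0.9 kcal/mol in the difference, outside the 0.5 kcal/mol that covers eight pairs in ten; the cyanomethyl member stays the lower member, in the gas phase and in the conductor-like model of toluene.

How often such an estimate holds was counted on some computed cases of the class; for further cases it may hold less often.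

Oxidised sulfur needs a larger basis than def2-SVP. B3LYP-D3(BJ)/def2-SVP puts the gas-phase reaction energies too low: on the same geometries ωB97M-V/def2-TZVP gives -29.8 kcal/mol for the formyl member and -34.0 kcal/mol for the cyanomethyl member.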